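I start with what the forecaster could see: the two drawn structures, the bonds that change, and the question. It could see no energy, no length, no bond order. So I put myself in that seat.

The reactant is `N[C:4](N[C:7](=O)[O:5]O)=[O:6]`. The product is `N[C:4]1([O:5]O)N[C:7](=O)[O:6]1`. I read the changes off the drawing. C7-O5 breaks. C4-O5 forms, so the hydroperoxy group moves from one carbon to the other. C7-O6 forms, and that closes a ring. C4-O6 is drawn double in the reactant and drops to a single bond in the product. In the product C4 carries four single bonds: to the amino group, to O5, to the ring nitrogen and to O6.

Now the forecast. The forecaster reasoned that all the changes would have to happen at once in a tight arrangement. It reasoned that the conjugation of both carbons with the bridging nitrogen would be given up on the way. It thought that the small ring would make the product costly, so the step should run upward in energy. The forecaster concluded that the transition state would therefore lie late. It expected O5 to be already close to C4, and it expected C7-O5 to be stretched a little further than that. The forecaster judged the peroxide oxygen a poor nucleophile toward a carbonyl carbon, and it expected no help from the substituents. The forecaster concluded that the barrier should be very high.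

I leave the seat and turn to the calculation. Geometry comes before energy. The reacting atoms C4, O5, C7 and O6 form a ring of four atoms at the saddle point, which has a single imaginary frequency of 449i cm-1. I take the new bond of the migrating oxygen. The optimised structure has a C4-O5 distance of 2.13 Å at the transition state. On this length, the forecast of 1.90 Å for C4-O5 came out 0.23 Å too short. Next the bond that O5 gives up. It starts from a C7-O5 distance of 1.39 Å at the reactant end of the path. At the saddle point I find a C7-O5 distance of 2.09 Å at the transition state. The forecast of 1.98 Å for C7-O5 came out 0.11 Å too short, which counts as a hit. The ring-closing bond remains: C7-O6 at the transition state, 1.54 Å, is shorter than C4-O5, 2.13 Å.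

How far has each bond come? One convention is needed here: by bond order is meant the Wiberg bond order in the IAO basis, by charge the IAO charge, at B3LYP-D3(BJ)/def2-SVP. For the migrating oxygen, C4-O5 has made 22% of its change in bond order at the transition state, and C7-O5 has made 74% of its change in bond order. For the ring closure, C7-O6 has made 71% of its change in bond order. I commit to the sequence that is settled: along the path C4-O5 lags behind C7-O6. Over the set, the three forming and breaking bonds have made 55% of their change in bond order on average at the transition state. That brings me to the position of the saddle point: the blind forecast that the transition state would be late does not hold: this is a central transition state.

Now the energies. Again a convention: energies are given in electronic energy at ωB97M-V/def2-TZVP//B3LYP-D3(BJ)/def2-SVP in the gas phase, unless something else is named, and a barrier is counted from the minimum at the reactant end of the path. The product end comes with a reaction energy in electronic energy between the minima at the two ends of the path at ωB97M-V/def2-TZVP//B3LYP-D3(BJ)/def2-SVP in the gas phase that comes to 19.5 kcal/mol. For the climb I check two other functionals. One gives a 75.6 kcal/mol barrier in electronic energy above the minimum at the reactant end of the path at B3LYP-D3(BJ)/def2-SVP in the gas phase. The other gives a 76.5 kcal/mol barrier in electronic energy above the minimum at the reactant end of the path at M06-2X/def2-TZVP//B3LYP-D3(BJ)/def2-SVP in the gas phase. The value I keep is a 72.1 kcal/mol barrier in electronic energy above the minimum at the reactant end of the path at ωB97M-V/def2-TZVP//B3LYP-D3(BJ)/def2-SVP in the gas phase. Against that number, the blind forecast of 56.0 kcal/mol for the barrier in electronic energy above the minimum at the reactant end of the path at ωB97M-V/def2-TZVP//B3LYP-D3(BJ)/def2-SVP in the gas phase came out 16.1 kcal/mol too low.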